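`c1cc(ccc1-n1nc2c(cc(C(F)(F)F)cc2)[n+]1[O-:6])[O-].c1([CH2:1][Br:2])ccc(cc1)F`

The bonds in play are O6-C1, which has to form, and C1-Br2, which has to break, and this is the reaction as drawn: `c1cc(ccc1-n1nc2c(cc(C(F)(F)F)cc2)[n+]1[O-:6])[O-].c1([CH2:1][Br:2])ccc(cc1)F>>FC(F)(F)c1cc2[n+](n(-c3ccc([O-])cc3)nc2cc1)[O:6][CH2:1]c1ccc(F)cc1.[Br-:2]`.

The drawing shows an SN2 attack on an alkyl halide by an anion.

What sits around the reacting atoms? O6 carries a formal negative charge and is bonded to a positively charged ring nitrogen. That nitrogen belongs to a five-membered ring of three nitrogens and two carbons, fused to a benzene ring with the trifluoromethyl group. The neighbouring ring nitrogen carries a further benzene ring, and para to that nitrogen stands a second formally negative oxygen, which the drawing leaves untouched. C1 is a methylene carbon holding Br2 and a benzene ring with a para fluorine. On the right of the arrow, Br2 stands alone as bromide.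

What are the two bond lengths on either side of the step? The computation gives C1-Br2 measuring 1.97 Å at the path's reactant end and O6-C1 measuring 1.50 Å at the product end of the path. And between those two pictures, at the transition state? The optimised structure shows O6-C1 measuring 1.87 Å and C1-Br2 at 2.67 Å at the saddle, with the three atoms making an angle O6-C1-Br2 of 162° in the transition structure.

For the next question, bond orders (Wiberg) and charges are from GFN2-xTB. How far has each bond changed at the transition state? The computed structure shows an O6-C1 bond order of 0.45 at the saddle point and a C1-Br2 bond order of 0.32.

Which partner gives electrons? The substrate has given up charge at the saddle point, and the fluorobenzyl bromide has taken up charge at the transition state.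

How high is the step? A word on the numbers comes here: barriers start from the partners' complex, as gas-phase free energy (low modes treated after Grimme, 1 atm and 298 K), where nothing else is named.

OrbMol v2 (a neural network potential) produced geometries and energies.

For this step the calculation returns a barrier of 21.9 kcal/mol. The path started from a single initial conformer. The potential imitates ωB97M-V/def2-TZVPD.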